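What is the barrier of the step `C1[C@@H]2[C@H]1[C@@H:8]1[CH:2]=[N:4][C@H:1]2[N:5]=[N:6]1>>C1[C@@H]2[C@H]1[CH:8]=[CH:2][N:4]=[CH:1]2.[N:6]#[N:5]`, and which numbers can stand for it?

Two bonds break: C8-N6 and N5-C1. In the drawn reactant, N5 and N6 form a two-atom bridge between C1 and C8, so cutting both bonds removes the bridge as one molecule of dinitrogen. The remaining atoms then have to rearrange their bonds. C8-C2 rises to a double bond, C1-N4 rises to a double bond, and N4-C2 drops to a single bond. N6-N5 rises to a triple bond. What stays behind is a six-membered ring containing one nitrogen atom, fused to a three-membered ring.

The step drawn here, read from left to right, is a retro-Diels-Alder loss of dinitrogen from the bridged adduct of an azine and an alkene or allene.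

Three questions are open. How high is the saddle point of this step? What becomes of that number as the kind of energy changes? From which minimum is the count made?

Throughout, the level is ωB97M-V/def2-TZVP//B3LYP-D3(BJ)/def2-SVP in the gas phase, the energies are given in electronic energy and a barrier is counted from the reactant at its lowest located minimum, unless something else is named. On that footing, the calculation gives a barrier of 4.6 kcal/mol at ωB97M-V/def2-TZVP//B3LYP-D3(BJ)/def2-SVP in the gas phase, in electronic energy, above the reactant at its lowest located minimum.

Now the kinds of energy, taken one at a time. Zero-point energy is the next term to enter, and with it the saddle point stands at a barrier of 3.3 kcal/mol at ωB97M-V/def2-TZVP//B3LYP-D3(BJ)/def2-SVP in the gas phase, in electronic energy with zero-point energy, above the reactant at its lowest located minimum. Going from electronic energy to electronic energy with zero-point energy at B3LYP-D3(BJ)/def2-SVP in the gas phase lowers the barrier, counted from the reactant at its lowest located minimum, by 1.3 kcal/mol.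

The enthalpy of activation is the enthalpy of the saddle point minus that of the reactant, each including its zero-point and thermal energy and the pressure-volume term. For this step the climb comes out as a barrier of 3.4 kcal/mol at ωB97M-V/def2-TZVP//B3LYP-D3(BJ)/def2-SVP in the gas phase, in enthalpy, above the reactant at its lowest located minimum. Going from electronic energy to enthalpy at B3LYP-D3(BJ)/def2-SVP in the gas phase lowers the barrier, counted from the reactant at its lowest located minimum, by 1.2 kcal/mol.

Free energy is the following kind, and here the step has a barrier of 3.2 kcal/mol at ωB97M-V/def2-TZVP//B3LYP-D3(BJ)/def2-SVP in the gas phase, in free energy (harmonic, 1 atm), above the reactant at its lowest located minimum. Going from electronic energy to free energy (harmonic, 1 atm) at B3LYP-D3(BJ)/def2-SVP in the gas phase lowers the barrier, counted from the reactant at its lowest located minimum, by 1.4 kcal/mol.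

The treatment of the low modes is a further choice. Handled after Grimme, the step shows a barrier of 3.2 kcal/mol at ωB97M-V/def2-TZVP//B3LYP-D3(BJ)/def2-SVP in the gas phase, in free energy (low modes after Grimme, 1 atm), above the reactant at its lowest located minimum.

The standard state is one more choice. The harmonic treatment at this other standard state brings a barrier of 3.2 kcal/mol at ωB97M-V/def2-TZVP//B3LYP-D3(BJ)/def2-SVP in the gas phase, in free energy (harmonic, 1 M), above the reactant at its lowest located minimum. With the Grimme treatment, the same standard state brings a barrier of 3.2 kcal/mol at ωB97M-V/def2-TZVP//B3LYP-D3(BJ)/def2-SVP in the gas phase, in free energy (low modes after Grimme, 1 M), above the reactant at its lowest located minimum.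

That leaves the starting point of the count. Only one molecule enters this step, so the question concerns the reactant alone. The minimum at the reactant end of the path is a starting point of its own, and from it the calculation finds a barrier of 4.6 kcal/mol at ωB97M-V/def2-TZVP//B3LYP-D3(BJ)/def2-SVP in the gas phase, in electronic energy, above the minimum at the reactant end of the path.

Beyond the saddle point, the path leads to `C1=C[C@H]2C[C@H]2C=N1` and `N#N`. The step has a reaction energy of -42.6 kcal/mol at B3LYP-D3(BJ)/def2-SVP in the gas phase, in electronic energy, between the minima at the two ends of the path. It also has a reaction energy of -43.5 kcal/mol at ωB97M-V/def2-TZVP//B3LYP-D3(BJ)/def2-SVP in the gas phase, in electronic energy, between the minima at the two ends of the path.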